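`Fc1cccc([C@@H:8]2[CH2:9][C@@H:11]3[CH:6]=[CH:2][C@H:5]2[CH:4]=[CH:3]3)c1`

C8 carries the fluorophenyl group and one hydrogen, and the fluorine stands meta to that attachment on the aryl ring. Its neighbour C9 is a methylene with two hydrogens and no substituent. C8 is bonded to the bridgehead C5, and C9 to the other bridgehead, C11. Each bridgehead carries one hydrogen. Two further bridges join C5 and C11, and each is an alkene: one holds C6 and C2, the other C4 and C3.

The step as drawn is `Fc1cccc([C@@H:8]2[CH2:9][C@@H:11]3[CH:6]=[CH:2][C@H:5]2[CH:4]=[CH:3]3)c1>>Fc1cccc([CH:8]=[CH2:9])c1.[cH:11]1[cH:6][cH:2][cH:5][cH:4][cH:3]1`.

Which bonds must break? The product side keeps C8 and C9 apart from the other six labelled carbons, so C11-C9 and C5-C8 break. These two are the only bonds lost, and the drawn reaction joins no pair of atoms that were separate in the reactant.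

What becomes of C8 and C9? They stay bonded to each other, and C8-C9 rises to a double bond. The aryl group stays on C8, so this fragment is the fluorostyrene, with C8 as its substituted alkene carbon and C9 as its methylene end.

What becomes of the remaining carbons? As drawn, C11, C6, C2, C5, C4 and C3 already form a six-membered ring, with two double bonds and two saturated bridgeheads. With their bridge gone, C5 and C11 each keep one hydrogen and two ring neighbours. That ring is the second product, with one hydrogen on every carbon.

Does any hydrogen change its carbon? The drawn formulas say no: C8 keeps one, C9 keeps two, and each ring carbon keeps one. One molecule enters the step and two leave it.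

No structure was relaxed in a solvent: each number there rests on single points at the gas-phase geometries and is set against the gas phase; energies are electronic, at B3LYP-D3(BJ)/def2-SVP, the barrier counted from the minimum at the reactant end of the path; 0.5 kcal/mol or less counts as about the same. The calculation gives this step a barrier of 23.4 kcal/mol in the gas phase.

The conductor-like model lowers the barrier by 0.7 kcal/mol in acetonitrile and lowers it by 0.4 kcal/mol in toluene: the second counts as about the same as in the gas phase. SMD lowers the barrier by 0.6 kcal/mol in acetonitrile and lowers it by 0.1 kcal/mol in toluene: the second counts as about the same as in the gas phase. For each solvent the two continuum models, the conductor-like one and SMD, give barriers within 0.5 kcal/mol of each other.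

The charges are IAO charges. As drawn, the labelled atoms are the bridge carbons C8 and C9 and the ring carbons C11, C6, C2, C5, C4 and C3: C11-C9 and C5-C8 break, C8-C9 rises to a double bond, C11-C6, C11-C3, C2-C5 and C5-C4 gain double-bond character, and C6-C2 and C4-C3, drawn double, become ring bonds of the six-carbon product. At the transition state the labelled atoms bear about as much charge, signs aside, as at the reactant end of the path. Take 100 steps computed alike whose labelled atoms bear about as much charge, signs aside, at the transition state: acetonitrile in the conductor-like model lowers the barrier in 51 of them, leaves it about the same in 33 and raises it in 16; this step is among the 51 with the lower barrier; in SMD acetonitrile lowers this step's barrier. This step's gas-phase barrier is better taken from ωB97M-V/def2-TZVP, which on the same geometries gives 31.6 kcal/mol.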